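What happens to the bonds in `C1COC([C:1]([CH2:4][O:3][CH:9]=[CH2:8])=[CH2:2])O1>>C1COC([C:1](=[CH2:4])[CH2:2][CH2:8][CH:9]=[O:3])O1`, and how high is the barrier?

Start with the ring of atoms in which the bonds change: at the transition state C1, C2, C8, C9, O3 and C4 form a ring of six atoms, in a chair shape. To see where those atoms come from, walk along the reactant as drawn. C2 is a methylene carbon joined by a double bond to C1. C1 also carries the methylene carbon C4, and C4 is bonded to the ether oxygen O3. O3 is bonded to C9, and C9 is joined by a double bond to the methylene carbon C8. That makes an open chain of C2, C1, C4, O3, C9 and C8, with a double bond at each of its two ends. C2 and C8 are the terminal atoms of this chain, and they are the pair that gets connected: C8-C2 forms as the new carbon-carbon bond. The bond that breaks is O3-C4, the link between the methylene carbon and the oxygen. One bond forms and one breaks, and the remaining changes are in bond order. C9-O3 rises to a double bond, so C9 and O3 become an aldehyde group. C4-C1 rises to a double bond, so C4 is now the methylene end of a double bond on C1. C8-C9 drops to a single bond, and C1-C2 drops to a single bond. Read the product from C1 and you meet C2, C8 and C9 in a row, a chain of three carbons that ends in the aldehyde. The five-membered ring with its two oxygens stands on C1 in both structures, and none of its bonds changes. So the drawings settle which bonds change; the height of the barrier takes a calculation.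

Each number in a solvent rests on single points at the gas-phase geometries, in electronic energy at B3LYP-D3(BJ)/def2-SVP, and is set against the gas phase; the barrier is counted from the minimum at the reactant end of the path; up to 0.5 kcal/mol counts as about the same. For this rearrangement the calculation arrives at a barrier of 25.2 kcal/mol in the gas phase. In acetonitrile the conductor-like model raises the barrier by 0.1 kcal/mol and SMD raises it by 0.1 kcal/mol: both count as about the same as in the gas phase. In toluene the conductor-like model raises the barrier by 0.1 kcal/mol and SMD lowers it by 0.3 kcal/mol: both count as about the same as in the gas phase. In the conductor-like model the barrier comes out about the same in acetonitrile and in toluene: 0.0 kcal/mol apart. By charge is meant the IAO charge. The labelled atoms are C1, C2, C4, O3, C8 and C9 of the drawn chain, where C8-C2 forms, O3-C4 breaks, C9-O3 and C4-C1 rise to double bonds, and C8-C9 and C1-C2 drop to single bonds. At the transition state the labelled atoms bear 0.15 e more charge, signs aside, than at the reactant end of the path. In every 100 steps computed alike whose labelled atoms bear over 0.10 e more charge, signs aside, at the transition state, acetonitrile in the conductor-like model lowers the barrier in 64, raises it in 16 and leaves it about the same in 20: this step belongs to the 20 with about the same barrier; in SMD acetonitrile leaves this step's barrier about the same.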